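Which bonds have to be made and broken in `C[C:1]1=[CH:3][CH2:5][CH2:10][CH:12]=[C:9]1c1cccnc1.Cl[C:8]#[CH:11]>>C[c:1]1[cH:3][cH:5][cH:10][cH:12][c:9]1-c1cccnc1.Cl[CH:8]=[CH2:11]`? H5-C11 and H10-C8 form; H5-C5 and C10-H10 break.

As drawn, from left to right, this step is a transfer of two hydrogens from a cyclohexadiene to an alkyne, drawn as one step.

What gives up the hydrogens? The molecule `C[C:1]1=[CH:3][CH2:5][CH2:10][CH:12]=[C:9]1c1cccnc1` is a six-membered carbon ring with one double bond between C1 and C3 and another between C9 and C12. C1 and C9 are joined directly by a ring single bond. On the other side, the ring closes through C5 and C10, two adjacent methylene carbons. A methyl group sits on C1. C9 carries a pyridine ring, attached through a carbon that has one carbon between it and the ring nitrogen.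

What takes them up? The partner `[CH:11]#[C:8]Cl` is chloroethyne, a two-carbon molecule with the triple bond C11-C8. C8 bears the chlorine and C11 bears one hydrogen.

Where does each hydrogen go? H5 passes from C5 to C11, and H10 passes from C10 to C8. The two hydrogens leave neighbouring ring carbons and arrive at opposite ends of the triple bond. C5 and C10 each keep one hydrogen.

What stands on the product side? The molecule `C[c:1]1[cH:3][cH:5][cH:10][cH:12][c:9]1-c1cccnc1` is a benzene ring bonded directly to the pyridine ring, with the methyl group on the ring carbon next to that link. In this ring C5-C10 gains double-bond character. The second product, `[CH2:11]=[CH:8]Cl`, is chloroethene: C11-C8 is now a double bond, C8 bears chlorine and the former H10, and C11 is a methylene end that holds the former H5 beside its own hydrogen.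

By reaction energy is meant the difference between the separate, relaxed molecules of the two sides; both levels are run on one set of geometries, from B3LYP-D3(BJ)/def2-SVP; the energies are electronic, in the gas phase.

From B3LYP-D3(BJ)/def2-SVP to ωB97M-V/def2-TZVP this step's reaction energy goes from -60.4 kcal/mol to -56.4 kcal/mol, a shift of +4.0 kcal/mol.

Over 46 counted steps of this class, shifts run from +3.3 kcal/mol to +5.3 kcal/mol in eight cases of ten, with a median of +4.2 kcal/mol; this step, one of those counted, lies inside that span.

For a further step of this class, add 4.2 kcal/mol to its reaction energy at B3LYP-D3(BJ)/def2-SVP to estimate the one at ωB97M-V/def2-TZVP, give or take 1.1 kcal/mol, as far as that span reaches from the median; the margin tells how well the one level can stand in for the other in this class, not how accurate either is.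

For this step the rule yields -60.4 kcal/mol plus 4.2 kcal/mol, that is -56.2 kcal/mol, where ωB97M-V/def2-TZVP gives -56.4 kcal/mol; the difference, 0.2 kcal/mol, is inside the margin; the rule aside, 4.0 kcal/mol separates the value at B3LYP-D3(BJ)/def2-SVP from the value at ωB97M-V/def2-TZVP.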